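In `O=c1o[cH:9][cH:2][cH:1][cH:8]1.Clc1cccc([CH:7]=[CH2:4])c1>>O=C1O[C@H:9]2[CH:2]=[CH:1][C@@H:8]1[CH2:4][C@H:7]2c1cccc(Cl)c1`, the carbonyl carbon of the ring ester sits on C8 and the ring oxygen on C9, each of these two carbons bearing one hydrogen, while the alkene carries a meta-chlorophenyl group and one hydrogen on C7 and two hydrogens on C4. As drawn, from left to right, this step is a Diels-Alder reaction of a 2-pyrone with an alkene. The pyrone is a six-membered ring of five carbons and one oxygen, with the carbonyl carbon and the ring oxygen as neighbours. Its other four carbons make up a diene unit: the double bonds C2-C9 and C8-C1 are linked through C1-C2. On the alkene partner, the benzene ring is attached at C7, and its chlorine stands meta to that attachment. Two bonds form. C8-C4 joins the diene end next to the carbonyl carbon to the methylene end of the alkene, and C9-C7 joins the diene end next to the ring oxygen to the aryl-bearing carbon. C2-C9 drops to a single bond, C8-C1 drops to a single bond, C4-C7 drops to a single bond, and C1-C2 rises to a double bond. The product is bicyclic: a new six-membered carbocycle runs through C8, C1, C2, C9, C7 and C4, with the ester unit bridging C8 and C9. C8 and C9 are now saturated carbons, C7 is a saturated carbon bearing the aryl group, and C4 is a methylene group.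

The two barriers told here count from the separated molecules; in this class two molecules meet at the saddle point; all at B3LYP-D3(BJ)/def2-SVP in the gas phase, the geometries and harmonic frequencies too. The zero-point energy is the vibrational energy left at absolute zero; the saddle point's share less the starting point's is added to the electronic barrier. The electronic barrier of this step, 15.1 kcal/mol, becomes 16.7 kcal/mol with zero-point energy: the correction amounts to +1.6 kcal/mol. Among 180 steps of this class the correction runs from +1.3 kcal/mol to +1.7 kcal/mol in four cases of five, with +1.5 kcal/mol as its median; the step told here lies inside that range. With only the electronic barrier of a further step in hand: add 1.5 kcal/mol, keep 0.2 kcal/mol as margin; at least four of five counted steps lay inside. Tried on this step: 15.1 kcal/mol and 1.5 kcal/mol add up to 16.6 kcal/mol; the calculation gives 16.7 kcal/mol: 0.1 kcal/mol off, inside the margin.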